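`c12cn[nH:1][c:6]2[c:12]([cH:11]cc1)-[n:7]1[c:9](-[c:3]2[cH:4]cc(-c3ccccc3)cc2)[n:10]n[c:5]1[CH2:8]C`

The groups beside the moving bond come first in answering what you asked, the cost of turning these rings past each other. That bond, N7-C12, joins the central nitrogen of a triazole to a carbon of an indazole: `c12cn[nH:1][c:6]2[c:12]([cH:11]cc1)-[n:7]1[c:9](-[c:3]2[cH:4]cc(-c3ccccc3)cc2)[n:10]n[c:5]1[CH2:8]C`

Next to the axis, C6 belongs to a fused ring, C11 bears a hydrogen, C5 bears a methylene carbon and C9 bears an aryl ring. What happens here is the passage of two joined aromatic rings through one plane. Going through the plane brings C5 past C11 and C9 past C6. The coordinates and energies are those of a neural network potential named OrbMol v2.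

The forecaster saw H11 as the only small neighbour around the axis. The forecaster reasoned that the rings began almost at right angles, as weak conjugation across N7-C12 could not offset the crowding. A tilt away from the exact right angle seemed likely to the forecaster, as H1 could lean toward the electron-rich face of the triazole or the biphenyl group, and the ethyl group lacked symmetry. In the flat form, the forecaster placed the worst contact between H1 and the nearer ring of the biphenyl group, with the ethyl group pressing on H11. The forecaster judged that an edge-on biphenyl ring, a methyl swung out of plane and substituents splayed outward eased the strain without removing it. The forecaster therefore anticipated a substantial barrier, above that of a hydrogen-only neighbour and below that of a full alkyl neighbour.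

Now follow the calculated path. The twist about N7-C12 is about 60° at the outset, 3° at the top and about 60° at the finish. The forecast of 80° for the twist at the start was about 20° too wide. The potential imitates ωB97M-V/def2-TZVPD. At the top the torsion angle C5-N7-C12-C6 comes to 180°. The group joined through C9-C3 turns as well. Next, find the atoms at each edge: H8 sits on the methylene carbon of the ethyl group, and C3 is the first carbon of the biphenyl group. On the edge where C5 faces C11, the closest contact at the top is H8···H11 at 1.86 Å. On the edge where C9 faces C6, the closest contact at the top is C3···H1 at 2.07 Å. The bond and its angle also respond along the way. N7-C12 runs from 1.42 Å at the outset to 1.45 Å at the top and to 1.42 Å at the finish. At the outset the angle N7-C12-C11 is 122°, at the top 118°, at the finish 122°. Barriers count from the starting form, as gas-phase electronic energy. The turn through the top costs a barrier of 18.6 kcal/mol. The path was traced from one initial conformer. The forecast of 21.0 kcal/mol for the barrier came out 2.4 kcal/mol too high. End minus start is 0.1 kcal/mol, too little to call one the lower. The passage with C5 facing C6 was not computed.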